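`CC(C)(C)[C:2](=O)[O:4]/[CH:9]=[CH:3]\[CH:8]=[N:5]\C>>CC(C)(C)[C:2](=O)[N:5](C)/[CH:8]=[CH:3]\[CH:9]=[O:4]`

`C[Si](C)(C)C[C:2](=O)[O:4]/[CH:9]=[CH:3]\[CH:8]=[N:5]\C>>C[Si](C)(C)C[C:2](=O)[N:5](C)/[CH:8]=[CH:3]\[CH:9]=[O:4]`

Taken from left to right as drawn, each of the two reactions is a 1,5-shift of an acyl group from oxygen to nitrogen.

Same in the tert-butyl member and the (trimethylsilyl)methyl member: an open chain running N5, C8, C3, C9, O4, a methyl group on N5, and a carbonyl carbon C2 that keeps its own oxygen. Left-hand side of each: C2 is bonded to O4, N5 is doubly bonded to C8, and C3 is doubly bonded to C9. The chain is an imine at the nitrogen end, and O4 is the single-bonded oxygen of an ester. Right-hand side of each: C2 sits on N5 beside the methyl group, which makes an amide nitrogen, and the chain ends in an aldehyde at C9. Going from left to right as drawn, N5-C2 forms and O4-C2 breaks. In the chain, C8-C3 rises to a double bond, C9-O4 rises to a double bond, N5-C8 drops to a single bond and C3-C9 drops to a single bond. The one group that changes is the group on C2: tert-butyl in the tert-butyl member, (trimethylsilyl)methyl in the (trimethylsilyl)methyl member. On both sides it stands directly on C2, an atom whose bonds change. In the (trimethylsilyl)methyl member, a methylene carbon is the atom on C2, and the silicon is one bond beyond it.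

Neither the level nor the medium changes: each number is a reaction energy at B3LYP-D3(BJ)/def2-SVP in the gas phase; the four numbers rest on the structures optimised at B3LYP-D3(BJ)/def2-SVP, on which the harmonic frequencies are computed at the same level; reaction energies are ranked with their signs, the more negative being the lower, and not ranked at 1.0 kcal/mol or less apart; right-hand side less left-hand side, taken between the reactant and the product, each at its lowest located minimum: that is either member's reaction energy; the conditions behind a free energy are an ideal gas at 1 atm for each molecule, and 298.15 K. The reaction energies in electronic energy are -4.4 kcal/mol (the tert-butyl member) and -6.1 kcal/mol (the (trimethylsilyl)methyl member), so that the (trimethylsilyl)methyl member lies 1.7 kcal/mol lower. Taken in free energy, the reaction energy is -2.7 kcal/mol in the tert-butyl member's case and -4.3 kcal/mol in the (trimethylsilyl)methyl member's: the (trimethylsilyl)methyl member is lower in reaction energy by 1.6 kcal/mol. The difference, the (trimethylsilyl)methyl member's reaction energy less the tert-butyl member's, is itself a reaction energy: that of a formal exchange, the (trimethylsilyl)methyl member's reaction run forwards and the tert-butyl member's run backwards. The shifts from electronic energy to free energy are +1.7 kcal/mol (the tert-butyl member) and +1.8 kcal/mol (the (trimethylsilyl)methyl member); the difference between the two changes by 0.1 kcal/mol, from -1.7 kcal/mol to -1.6 kcal/mol. For this class the count runs over 169 pairs, which draw on 148 reactions: this change of the kind of energy shifts a reaction energy by 1.5 kcal/mol and the difference within a pair by 0.6 kcal/mol, median sizes; in eight pairs out of ten the difference changes by at most 1.1 kcal/mol; for the 108 pairs that can be ranked in electronic energy, the ranking in free energy is the same in 98, reversed in none and too close to call in 10; this pair is one of the pairs counted for the class. Given a further pair from this class, take the difference as it stands in electronic energy and use that value in free energy: eight pairs out of ten stay within 1.1 kcal/mol; the lower member stays the lower in 98 of 108 pairs that can be ranked; a difference changes by 0.6 kcal/mol in the median, a reaction energy on its own shifts by 1.5 kcal/mol: at least twice as much; what is measured is the change of the kind of energy, not the error of the harmonic treatment. This pair: a change of 0.1 kcal/mol in the difference, within the 1.1 kcal/mol that covers eight pairs in ten; and the (trimethylsilyl)methyl member keeps the lower reaction energy from electronic energy to free energy.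

How often such an estimate holds was counted on some computed cases of the class; for further cases it may hold less often.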